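`C[C@:8]1([CH:4]=O)[CH:5]=[CH:9][CH:7]=[C:3]1c1ccc(C(F)(F)F)cc1`

Notes for later, on this ring. The reactant has a five-membered carbon ring. Going round it: C8, C5, C9, C7, C3, and back to C8. C8 is the saturated ring carbon and carries a methyl group and a formyl group, whose carbon is C4. One neighbour of C8 is C3, which bears a phenyl ring with a trifluoromethyl group in the para position. The other neighbour is C5, which bears a hydrogen. C9 and C7 carry a hydrogen each. As drawn, the ring double bonds are C5-C9 and C7-C3.

Written out, the step is `C[C@:8]1([CH:4]=O)[CH:5]=[CH:9][CH:7]=[C:3]1c1ccc(C(F)(F)F)cc1>>C[C:8]1=[C:3](c2ccc(C(F)(F)F)cc2)[CH:7]=[CH:9][C@@H:5]1[CH:4]=O`.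

The step drawn here, read from left to right, is a [1,5]-sigmatropic shift of an acyl group around a cyclopentadiene ring.

Reading across the arrow: the formyl group has moved from C8 to C5 and kept its oxygen and its hydrogen, while the methyl group stays on C8 and the aryl ring stays on C3. The ring is five-membered on both sides. C4-C5 forms and C4-C8 breaks. In the drawing, C8-C3 and C9-C7 each rise to a double bond, and C5-C9 and C7-C3 each drop to a single bond. On the right, C5 is the saturated ring carbon, with its hydrogen and the formyl group on it.

Two things to track along the path: the energy and the state of the bonds. What follows is electronic energy at B3LYP-D3(BJ)/def2-SVP in the gas phase wherever nothing else is named, with each barrier counted from the minimum at the reactant end of the path. Bond orders are Wiberg bond orders in the IAO basis and charges are IAO charges.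

Look at C4 and its distances to C5 and C8. At 2% of the stretch of the path in which the bonds change the electronic energy at B3LYP-D3(BJ)/def2-SVP in the gas phase is 5.4 kcal/mol above the minimum at the reactant end of the path, with C4-C5 at 2.25 Å (bond order 0.09), C4-C8 at 1.58 Å (0.86).

Where does the transition state lie? The transition state lies at 46% of the stretch of the path in which the bonds change.

How high is the barrier? The climb comes out as a 16.1 kcal/mol barrier in electronic energy above the minimum at the reactant end of the path at B3LYP-D3(BJ)/def2-SVP in the gas phase. Beside it stands a 16.0 kcal/mol barrier in electronic energy above the minimum at the reactant end of the path at ωB97M-V/def2-TZVP//B3LYP-D3(BJ)/def2-SVP in the gas phase.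

How much of the change in bond order has been made at the transition state? The two forming and breaking bonds have made 49% of their change in bond order at the transition state, on average: by that measure (under 40% early, over 60% late) it is central; where it lies on the way, in per cent of the stretch, is another measure.

Which distances does C4 have to C5 and C8 at the transition state? At 46% of the stretch of the path in which the bonds change the electronic energy at B3LYP-D3(BJ)/def2-SVP in the gas phase is 16.1 kcal/mol above the minimum at the reactant end of the path, with C4-C5 at 1.87 Å (bond order 0.45), C4-C8 at 1.87 Å (0.44).

The path runs in one stage.

Now C4 again, with C5 and C8 as the atoms to read. At 99% of the stretch of the path in which the bonds change the electronic energy at B3LYP-D3(BJ)/def2-SVP in the gas phase is 3.8 kcal/mol above the minimum at the reactant end of the path, with C4-C5 at 1.56 Å (bond order 0.88), C4-C8 at 2.27 Å (0.08).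

The point at 99% of that stretch is not the path's end: its energy stands 2.6 kcal/mol above the minimum at the product end of the path. This step shows a reaction energy in electronic energy between the minima at the two ends of the path at B3LYP-D3(BJ)/def2-SVP in the gas phase that comes to 1.2 kcal/mol.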